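The 4-bromophenyl member: `Brc1ccc(/[CH:8]=[CH:7]/[CH2:6][B:4]2OCCO2)cc1>>Brc1ccc([C@H:8]([CH:7]=[CH2:6])[B:4]2OCCO2)cc1`. The trimethylsilyl member: `C[Si](C)(C)/[CH:8]=[CH:7]/[CH2:6][B:4]1OCCO1>>C[Si](C)(C)[C@@H:8]([CH:7]=[CH2:6])[B:4]1OCCO1`. The two reactions shown share their class: either one, taken from left to right as drawn, is a 1,3-borotropic shift of an allylboron compound.

Same in both members: a chain of three carbons, C6, C7 and C8, and a boron atom, B4, held in a ring through two oxygens joined by an ethylene bridge. On the left-hand side of each reaction, B4 is bonded to C6, a methylene carbon. C6 is singly bonded to C7, and C7 is double bonded to C8, with the alkene drawn trans. On the right-hand side, B4 is bonded to C8, and C6 is a methylene end on a vinyl unit. For both members, B4-C8 is the new bond and B4-C6 is lost. In the chain, C6-C7 rises to a double bond and C7-C8 drops to a single bond. C8 on the right-hand side is a stereocentre as drawn, bearing hydrogen, B4, C7 and the varied group.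

The one group that differs is the group on C8. In the 4-bromophenyl member, a ring carbon of the benzene ring is bonded to C8, and the bromine stands further off, para to that carbon. In the trimethylsilyl member, silicon is bonded to C8 and carries three methyl groups. On both sides the group stands directly on C8, itself an atom whose bonds change. Counted along the bonds, it stands four bonds from B4 on the left-hand side and two on the right-hand side.

Both reaction energies are defined alike: the difference between the reactant and the product, each at its lowest located minimum, with the left-hand side subtracted; the four numbers rest on the structures optimised in the gas phase; the level B3LYP-D3(BJ)/def2-SVP and electronic energy are common to the four reaction energies; two reaction energies within 1.0 kcal/mol of each other are too close to call; otherwise the more negative one is named as the lower. The reaction energies in the gas phase are 6.1 kcal/mol (the 4-bromophenyl member) and -3.8 kcal/mol (the trimethylsilyl member); the difference comes to 9.9 kcal/mol, and the lower value belongs to the trimethylsilyl member. In a conductor-like polarizable continuum model of acetonitrile the 4-bromophenyl member shows a reaction energy of 6.4 kcal/mol, the trimethylsilyl member one of -3.8 kcal/mol; the difference comes to 10.2 kcal/mol, and the lower value belongs to the trimethylsilyl member. On paper, the trimethylsilyl member's reaction forwards and the 4-bromophenyl member's backwards add up to an exchange, whose energy is the trimethylsilyl member's reaction energy less the 4-bromophenyl member's. The step from the gas phase to the conductor-like model of acetonitrile changes the reaction energy of the 4-bromophenyl member by +0.3 kcal/mol and that of the trimethylsilyl member by 0.0 kcal/mol; the difference reads -9.9 kcal/mol in the gas phase and -10.2 kcal/mol in the conductor-like model of acetonitrile and so changes by 0.3 kcal/mol. The count for this class covers 88 pairs built from 89 reactions: one reaction energy shifts by 0.3 kcal/mol and a pair's difference by 0.4 kcal/mol (median sizes); in eight pairs out of ten the difference changes by 0.7 kcal/mol at most; a lower member can be named in the gas phase in 69 pairs: in the conductor-like model of acetonitrile the same member is lower in 68, the other in none, and the call is too close in 1; this pair was itself counted. On a further pair from this class, carry the difference in the gas phase over unchanged; eight times out of ten the difference in the conductor-like model of acetonitrile lies within 0.7 kcal/mol of that; the ranking is kept in 68 of 69 ranked pairs; single reaction energies are shifted no more than differences in this class: 0.3 kcal/mol against 0.4 kcal/mol in the median; the counts compare one setting with the other and give no verdict on the continuum model. The rule, applied to this pair, misses by 0.3 kcal/mol, within the 0.7 kcal/mol allowed; the trimethylsilyl member stays the lower member, in the gas phase and in the conductor-like model of acetonitrile.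

How often such an estimate holds was counted on some computed cases of the class; for further cases it may hold less often.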